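Bonds to make and break in `C[C:5]([CH3:1])=[C:7](c1c(F)c(F)c(F)c(F)c1F)[CH:8]=[O:2]>>C[C:5](=[CH2:1])/[C:7](c1c(F)c(F)c(F)c(F)c1F)=[CH:8]\[OH:2]`: H1-O2 forms and H1-C1 breaks. The step drawn here, read from left to right, is a [1,5] sigmatropic shift of hydrogen from a methyl group, cis to the carbonyl group, to the oxygen of an enone or enal, giving a dienol.

Notes on the reactant, reading from the reacting atoms outward. It is one neutral molecule, and no atom carries a formal charge. C1 is a methyl carbon: it carries H1 and two further hydrogens, and its one bond to a heavy atom goes to C5. C5 also bears a second methyl group, which has no label, and a double bond to C7. C7 is fully substituted: besides C5 it bears C8 and a pentafluorophenyl ring, with fluorine on all five free ring carbons. C8 is the aldehyde carbon, with one hydrogen, a single bond to C7 and a double bond to O2. O2 starts with no hydrogen and no neighbour other than C8. C1 is the methyl group cis to C8 across C5-C7.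

Now the chain C1, C5, C7, C8, O2, which links the atom H1 leaves to the atom it ends on. Every link in it changes: C1-C5 rises to a double bond, C5-C7 drops to a single bond, C7-C8 rises to a double bond, and C8-O2 drops to a single bond.

New in the product: C1 is a terminal methylene carbon with two hydrogens, O2 is a hydroxyl oxygen bearing the former H1, and, as drawn, O2 and C5 stand cis across C7-C8.

Both barriers start from the reactant at its lowest located minimum; B3LYP-D3(BJ)/def2-SVP is the level of geometries, harmonic frequencies and energies alike; the gas is ideal, 1 atm, 298.15 K; in this class one molecule passes through the saddle point. A Gibbs free energy of activation adds to the electronic barrier the changes in zero-point energy, thermal enthalpy and, times minus the temperature, entropy. This step shows 25.7 kcal/mol as electronic barrier and 24.1 kcal/mol in free energy, hence a correction of -1.6 kcal/mol. Counted over 225 of the class's steps, the correction has a median of -1.6 kcal/mol; the middle four fifths reach from -2.0 kcal/mol to -1.2 kcal/mol; the step told here lies inside that range. To estimate a further step of this class, take 1.6 kcal/mol off its electronic barrier and expect to be within 0.4 kcal/mol, as for at least four in five counted steps. Checked on this step itself: 24.1 kcal/mol from the rule, 24.1 kcal/mol from the calculation, a distance of 0.0 kcal/mol, inside the margin.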